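Look first at what the two partners carry. In the diene `C/[CH:9]=[CH:3]\[CH:8]=[CH2:1]`, C9 bears a methyl group and C1 is a plain methylene end, with C3 and C8 between them, each holding one hydrogen. In the imine `CCC/[CH:6]=[N:2]/C`, C6 bears a propyl group and N2 bears a methyl group.

What can these two do? The ends of the diene are C1 and C9, the ends of the imine are C6 and N2, so there are two ways to join them. In the ortho paths, drawn here for endo ortho as `C/[CH:9]=[CH:3]\[CH:8]=[CH2:1].CCC/[CH:6]=[N:2]/C>>CCC[C@@H:6]1[C@@H:9](C)[CH:3]=[CH:8][CH2:1][N:2]1C`, C9-C6 and C1-N2 form. In the meta paths, drawn here for exo meta as `C/[CH:9]=[CH:3]\[CH:8]=[CH2:1].CCC/[CH:6]=[N:2]/C>>CCC[C@H:6]1[CH2:1][CH:8]=[CH:3][C@@H:9](C)[N:2]1C`, C1-C6 and C9-N2 form. Either way a ring of six atoms closes. C6-N2 drops to a single bond, C3-C8 rises to a double bond, and C9-C3 and C8-C1 drop to single bonds. Each way of joining has an endo and an exo version with the same bonds. That gives you four names: endo ortho, exo ortho, exo meta and endo meta.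

Which of the four should have the lowest barrier? The forecaster reasoned that C6 would act as the electrophilic end of the imine. It reasoned that the methyl group on C9 would push electron density toward C1. The forecaster argued that bonding C1 to C6 would join the two atoms with the largest orbital coefficients. The forecaster thought that the ortho paths would be electronically mismatched, with both substituted carbons in one forming bond. Both ortho paths should therefore sit above both meta paths. The forecaster judged that the endo propyl group would bring no benefit and only extra contact with the diene. Barriers should then rise from exo meta through endo meta and exo ortho to endo ortho.

You need one convention before any energy: unless something else is named, barriers are counted from the separated molecules and given in electronic energy, in the gas phase, at ωB97M-V/def2-TZVP//B3LYP-D3(BJ)/def2-SVP. The blind forecast that the barriers would rise in the order the exo meta path, the endo meta path, the exo ortho path and the endo ortho path does not hold: in rising order of the barrier in electronic energy above the separated molecules at ωB97M-V/def2-TZVP//B3LYP-D3(BJ)/def2-SVP in the gas phase: the exo meta path, 29.2 kcal/mol; the exo ortho path, 32.1 kcal/mol; the endo meta path, 35.1 kcal/mol, and the endo ortho path, 35.1 kcal/mol, about the same.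

How wide is the spread? Across the four paths you have a range of 5.9 kcal/mol between the lowest and the highest value of the barrier in electronic energy above the separated molecules at ωB97M-V/def2-TZVP//B3LYP-D3(BJ)/def2-SVP in the gas phase in the series. Now take the two exo paths, which differ in which ends join: the barrier in electronic energy above the separated molecules at ωB97M-V/def2-TZVP//B3LYP-D3(BJ)/def2-SVP in the gas phase of the exo meta path lies 2.9 kcal/mol below that of the exo ortho path. The exo meta path is favoured over the exo ortho path, of the paths computed. Keep the meta pair in view as well, which differs by endo and exo alone: the barrier in electronic energy above the separated molecules at ωB97M-V/def2-TZVP//B3LYP-D3(BJ)/def2-SVP in the gas phase of the endo meta path lies 5.9 kcal/mol above that of the exo meta path. And the products? In rising order of the reaction energy in electronic energy between the separate, relaxed molecules of the two sides at ωB97M-V/def2-TZVP//B3LYP-D3(BJ)/def2-SVP in the gas phase: the endo meta path, -32.9 kcal/mol; the exo meta path, -31.8 kcal/mol, and the endo ortho path, -31.5 kcal/mol, and the exo ortho path, -30.9 kcal/mol, about the same.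

Now go to the transition states, where in all four paths the reacting atoms form a ring of six atoms. You need one definition for what comes next: by bond order is meant the Wiberg bond order in the IAO basis, by charge the IAO charge, at B3LYP-D3(BJ)/def2-SVP. Take the paths in turn. For endo ortho, on average the two forming bonds stand at 41% of their change in bond order at the transition state of the endo ortho path, and the transition state of the endo ortho path is central. Turn to exo ortho: on average the two forming bonds stand at 38% of their change in bond order at the transition state of the exo ortho path, and the transition state of the exo ortho path is early. On exo meta, on average the two forming bonds stand at 38% of their change in bond order at the transition state of the exo meta path, and the transition state of the exo meta path is early. Last comes endo meta: on average the two forming bonds stand at 39% of their change in bond order at the transition state of the endo meta path, and the transition state of the endo meta path is early.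

How evenly do the two forming bonds come along? In rising order of the synchronicity at the transition state: the exo ortho path, 0.56; the exo meta path, 0.85; the endo ortho path, 0.92; the endo meta path, 0.99. Two paths give you the bonds by name: at the transition state of the exo ortho path, C1-N2 is further along than C9-C6, while C9-N2 and C1-C6 are about equally far along at the transition state of the endo meta path.

Now look at the imine carbon in each transition state. The ortho pair shows C6 with a charge of 0.02 e at the transition state of the endo ortho path and C6 with a charge of -0.01 e at the transition state of the exo ortho path. The meta pair shows C6 with a charge of 0.01 e at the transition state of the exo meta path and C6 with a charge of 0.04 e at the transition state of the endo meta path.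

Does the charge on C6 go along with the barrier here?

Among the four paths, in every pair that differs in both, the lower barrier in electronic energy above the separated molecules at ωB97M-V/def2-TZVP//B3LYP-D3(BJ)/def2-SVP in the gas phase goes with the more negative charge on C6 at the transition state; in two further pairs the barrier differs though that charge does not.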